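`CC(=O)[N-:8][N+:3](C)=[CH2:5].c1csc([C:4]#[CH:6])c1`

C5-C4 and N8-C6 are the two bonds to make in `CC(=O)[N-:8][N+:3](C)=[CH2:5].c1csc([C:4]#[CH:6])c1>>CC(=O)[N:8]1[N:3](C)[CH2:5][C:4](c2cccs2)=[CH:6]1`. As drawn, from left to right, this step is a 1,3-dipolar cycloaddition of an azomethine imine to an alkyne.

Start with the left side. The azomethine imine `[CH2:5]=[N+:3](C)[N-:8]C(C)=O` has its reacting atoms in a row: C5, N3, N8. C5 is a methylene end, double-bonded to N3. N3 carries the formal positive charge and a methyl group. N8 carries the formal negative charge and an acetyl group, attached through the carbonyl carbon. The alkyne `[CH:6]#[C:4]c1cccs1` has its triple bond between C4 and C6. C4 bears a thiophene ring, joined at the ring carbon next to sulfur; C6 is the open end, with one hydrogen.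

Now the new links. C5-C4 joins the methylene end to the substituted alkyne carbon. N8-C6 joins the acetylated nitrogen to the hydrogen-bearing alkyne carbon. The product `CC(=O)[N:8]1[CH:6]=[C:4](c2cccs2)[CH2:5][N:3]1C` is neutral, with a five-membered ring running N8, N3, C5, C4, C6 and back to N8. C5-N3 drops to a single bond. C4-C6 drops to a double bond, the one double bond in the ring. Nothing is lost outright as drawn.

Electronic energies in the gas phase are used throughout; by reaction energy is meant the difference between the separate, relaxed molecules of the two sides; the two levels differ in how the energy is computed, not in the structures: the geometries are those of B3LYP-D3(BJ)/def2-SVP. This step's reaction energy is -58.5 kcal/mol at B3LYP/def2-SVP and -66.6 kcal/mol at B3LYP-D3(BJ)/def2-SVP: a shift of -8.1 kcal/mol. Among the 137 steps counted for this class, shifts run from -9.4 kcal/mol to -6.8 kcal/mol in eight cases of ten, with a median of -7.9 kcal/mol; among those counted, this step lies inside that span. With a further step of this class in hand, the reaction energy at B3LYP-D3(BJ)/def2-SVP is estimated as the one at B3LYP/def2-SVP less 7.9 kcal/mol, with a margin of 1.5 kcal/mol, that span's farthest reach from its median; the margin tells how well the one level can stand in for the other in this class, not how accurate either is. Applied to this step, the rule turns -58.5 kcal/mol into -66.4 kcal/mol (less 7.9 kcal/mol), against -66.6 kcal/mol at B3LYP-D3(BJ)/def2-SVP, 0.2 kcal/mol away, inside the margin.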